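`CC(=O)C1CC[C:8](=[O+:5][O-:1])CC1`

Start with the drawing. C8 is a carbon of a six-membered ring. Two ring methylene groups flank it, and it bears no hydrogen. C8 carries O5 by a double bond. O5 has a formal plus charge and carries O1, which has a formal minus charge. An acetyl group sits on the ring carbon three bonds away from C8, either way round.

Now the step itself: `CC(=O)C1CC[C:8](=[O+:5][O-:1])CC1>>CC(=O)[C@H]1CC[C@@:8]2(CC1)[O:5][O:1]2`

The step drawn here, read from left to right, is a closure of a carbonyl oxide to a dioxirane.

I read the change off the two sides. C8-O1 forms. C8-O5 drops to a single bond. O5 stays bonded to O1 on both sides. C8 goes from three neighbours to four, and O1 goes from one neighbour to two. O5 keeps its two neighbours. The formal charges are gone on the right. The drawn product holds a new three-membered ring of one carbon and two oxygens. The six-membered ring and the acetyl group are drawn alike on both sides. That settles what the drawing can tell me, and I commit to watching one bond, C8-O1.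

Now I need terms for the numbers. Throughout, energies are given in electronic energy at B3LYP-D3(BJ)/def2-SVP in the gas phase and a barrier is counted from the minimum at the reactant end of the path, unless something else is named. Also, by bond order is meant the Wiberg bond order in the IAO basis.

The path runs in one stage.

Where does the transition state lie? The transition state comes at 1% of the stretch of the path in which the bonds change.

How high is the climb? The calculation gives a barrier that comes to 21.4 kcal/mol above the minimum at the reactant end of the path, in electronic energy at B3LYP-D3(BJ)/def2-SVP in the gas phase. Beside it stands a barrier that comes to 18.6 kcal/mol above the minimum at the reactant end of the path, in electronic energy at ωB97M-V/def2-TZVP//B3LYP-D3(BJ)/def2-SVP in the gas phase.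

How far has the bond change come at that saddle point? Judged by how far the bond change has come at the transition state, 6% (under 40% early, over 60% late), the transition state is early; the per cent of the stretch says where it lies on the way, which is another measure.

I turn to the atoms C8 and O1. The point at 1% of the stretch of the path in which the bonds change has an electronic energy at B3LYP-D3(BJ)/def2-SVP in the gas phase of 21.4 kcal/mol above the minimum at the reactant end of the path, with 2.02 Å for C8-O1 (bond order 0.35).

At what point on the way has C8-O1 made half of its change? C8-O1 has made half of its change by 40% of the stretch of the path in which the bonds change.

I stay with C8 and O1 and move on along the path. The point at 98% of the stretch of the path in which the bonds change has an electronic energy at B3LYP-D3(BJ)/def2-SVP in the gas phase of 11.4 kcal/mol below the minimum at the reactant end of the path, with 1.47 Å for C8-O1 (bond order 0.88).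

From the point at 98% of that stretch the energy has 10.1 kcal/mol yet to fall to the minimum at the product end of the path. Over the whole step I have a reaction energy that comes to -21.5 kcal/mol between the minima at the two ends of the path, in electronic energy at B3LYP-D3(BJ)/def2-SVP in the gas phase.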